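As drawn, `C/[C:2]([CH3:4])=[CH:9]/[CH:5]=[N:7]/c1cccc([N+](=O)[O-])c1>>C[C:2](=[CH2:4])/[CH:9]=[CH:5]\[NH:7]c1cccc([N+](=O)[O-])c1` asks for one bond to break and one to form: H4-C4 breaks and H4-N7 forms.

What else has to change in the chain? C4 is a methyl carbon on C2, and C2 carries a double bond to C9. C9 is joined to C5, and C5 carries a double bond to N7, which also bears the ring with the nitro group. C4-C2 rises to a double bond and C9-C5 rises to a double bond, while C2-C9 drops to a single bond and C5-N7 drops to a single bond.

As drawn, from left to right, this step is a [1,5] sigmatropic shift of hydrogen from a methyl group, cis to the imine carbon and facing the lone pair of nitrogen, to the nitrogen of a 1-azadiene, giving a dienamine.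

On which structures do the energies rest? The saddle point and the minima on both sides were optimised at B3LYP-D3(BJ)/def2-SVP in the gas phase, and every other level here is a single point on those geometries.

That leaves three open questions. What does each change of level do to the barrier? How high does the barrier stand at each level? Where does the product stand against the reactant? For all that comes now, unless something else is named, an energy here is an electronic energy at B3LYP-D3(BJ)/def2-SVP in the gas phase, and a barrier is counted from the reactant at its lowest located minimum.

Take the shifts one level at a time, beginning with the functional name that differs only in its dispersion term. Keeping the basis set, in electronic energy in the gas phase, the change from B3LYP-D3(BJ)/def2-SVP to B3LYP/def2-SVP//B3LYP-D3(BJ)/def2-SVP moves the barrier, counted from the reactant at its lowest located minimum, by 0.5 kcal/mol, which counts as about the same. With the basis set as the one thing altered, in electronic energy in the gas phase, the change from B3LYP-D3(BJ)/def2-SVP to B3LYP-D3(BJ)/def2-TZVP//B3LYP-D3(BJ)/def2-SVP raises the barrier, counted from the reactant at its lowest located minimum, by 1.6 kcal/mol. Two other functionals remain, each with that same basis set. For the first of them, in electronic energy in the gas phase, the change from B3LYP-D3(BJ)/def2-SVP to M06-2X/def2-TZVP//B3LYP-D3(BJ)/def2-SVP raises the barrier, counted from the reactant at its lowest located minimum, by 3.2 kcal/mol. For the second, in electronic energy in the gas phase, the change from B3LYP-D3(BJ)/def2-SVP to ωB97M-V/def2-TZVP//B3LYP-D3(BJ)/def2-SVP raises the barrier, counted from the reactant at its lowest located minimum, by 3.9 kcal/mol.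

How high, then, is the saddle point itself? In the calculation, the barrier in electronic energy above the reactant at its lowest located minimum in the gas phase, always with the saddle point and the minima on both sides as optimised at B3LYP-D3(BJ)/def2-SVP, comes to 25.6 kcal/mol at B3LYP-D3(BJ)/def2-SVP, 26.1 kcal/mol at B3LYP/def2-SVP, 27.2 kcal/mol at B3LYP-D3(BJ)/def2-TZVP, 28.8 kcal/mol at M06-2X/def2-TZVP and 29.5 kcal/mol at ωB97M-V/def2-TZVP.

Now the product, taken through the same levels in the same order. For the pair of minima, the calculation arrives at a 2.0 kcal/mol reaction energy between the reactant and the product, each at its lowest located minimum, in electronic energy at B3LYP-D3(BJ)/def2-SVP in the gas phase. Next stands a 2.3 kcal/mol reaction energy between the reactant and the product, each at its lowest located minimum, in electronic energy at B3LYP/def2-SVP//B3LYP-D3(BJ)/def2-SVP in the gas phase. The change of basis set brings a 2.3 kcal/mol reaction energy between the reactant and the product, each at its lowest located minimum, in electronic energy at B3LYP-D3(BJ)/def2-TZVP//B3LYP-D3(BJ)/def2-SVP in the gas phase. Then comes a 1.5 kcal/mol reaction energy between the reactant and the product, each at its lowest located minimum, in electronic energy at M06-2X/def2-TZVP//B3LYP-D3(BJ)/def2-SVP in the gas phase. The last of the five levels brings a 2.8 kcal/mol reaction energy between the reactant and the product, each at its lowest located minimum, in electronic energy at ωB97M-V/def2-TZVP//B3LYP-D3(BJ)/def2-SVP in the gas phase.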